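`O=[c:3]1[o:9][n:6][c:1]([CH2:7]c2ccc(-c3ccc(Br)cc3)cc2)[o:5]1`

Let us draw it out and begin with what sits where. The reactant holds a five-membered ring. Going round it we meet C3, O9, N6, C1 and O5. C3 carries a carbonyl oxygen outside the ring and is bonded to both ring oxygens, O9 and O5. O9 is bonded on to N6, and N6 is double-bonded to C1. C1 closes the ring through O5, and it also carries the methylene carbon C7. C7 leads to a benzene ring, which carries a second benzene ring at its para position, and the bromine stands para on that second ring. None of the bonds we are about to list touches either benzene ring.

Here is the step as drawn: `O=[c:3]1[o:9][n:6][c:1]([CH2:7]c2ccc(-c3ccc(Br)cc3)cc2)[o:5]1>>O=[C:3]=[O:9].Brc1ccc(-c2ccc([CH2:7][N:6]=[C:1]=[O:5])cc2)cc1`.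

The step drawn here, read from left to right, is a loss of carbon dioxide from a dioxazolone to an isocyanate (the Lossen type).

Now we read the two sides against each other and write down what has to change. C7-N6 is a new bond. C7-C1, N6-O9 and C3-O5 all break. C1-O5 rises to a double bond, and O9-C3 rises to a double bond as well. So one bond forms and three break. The carbon dioxide is built from C3, O9 and the carbonyl oxygen, and the other product keeps C7, N6, C1 and O5.

What should come of this, from the structures alone? The forecaster reasoned that N6-O9 would be the weakest link in the ring. It thought that C7 would have an incentive to move only once N6 had lost O9. The forecaster expected C3-O5 to change earlier than C7-C1. The path should run in two stages across a single saddle: fragmentation of the ring and then the shift of the benzyl group. The transition state should lie in a central position with C7 still attached to C1. The forecaster argued that the height of the barrier should come from tearing the ring open and breaking the nitrogen-oxygen bond. It reasoned that the readily migrating benzyl group should lower that barrier somewhat.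

Now we walk the path from the reactant end. Two conventions go on the board. Barriers are counted from the minimum at the reactant end of the path; unless something else is named they are given in electronic energy, in the gas phase, at B3LYP-D3(BJ)/def2-SVP. The bond orders are of Wiberg's kind, in the IAO basis.

We take the four bonds on our list at the start of the stretch, and we write the energy next to them. At 1% of the stretch of the path in which the bonds change the electronic energy at B3LYP-D3(BJ)/def2-SVP in the gas phase is 6.5 kcal/mol above the minimum at the reactant end of the path, with C7-N6 at 2.42 Å (bond order 0.01), C7-C1 at 1.52 Å (0.99), N6-O9 at 1.46 Å (0.94), C3-O5 at 1.53 Å (0.81).

Where is the top of the climb? The transition state comes at 35% of the stretch of the path in which the bonds change. The climb comes out as a barrier of 37.1 kcal/mol in electronic energy above the minimum at the reactant end of the path at B3LYP-D3(BJ)/def2-SVP in the gas phase. Beside it we write a barrier of 41.8 kcal/mol in electronic energy above the minimum at the reactant end of the path at ωB97M-V/def2-TZVP//B3LYP-D3(BJ)/def2-SVP in the gas phase. The blind forecast of 33.0 kcal/mol for the barrier in electronic energy above the minimum at the reactant end of the path at B3LYP-D3(BJ)/def2-SVP in the gas phase came out 4.1 kcal/mol too low.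

What do the four bonds look like at the saddle? At 35% of the stretch of the path in which the bonds change the electronic energy at B3LYP-D3(BJ)/def2-SVP in the gas phase is 37.1 kcal/mol above the minimum at the reactant end of the path, with C7-N6 at 2.24 Å (bond order 0.12), C7-C1 at 1.58 Å (0.80), N6-O9 at 1.93 Å (0.35), C3-O5 at 2.16 Å (0.18). As for where the saddle sits on the path, the blind forecast that the transition state would be central holds: judged by how far the bond changes have come, the transition state is central. Which bonds have come furthest at that point? N6-O9 is further along than C7-C1 at the transition state, and at the transition state, C7-C1 is less advanced than C3-O5.

Do the bonds change together or one after the other? We put a mark on the path for each bond in turn. C3-O5 reaches half of its change at 17% of the stretch of the path in which the bonds change, and N6-O9 reaches half of its change at 29% of that stretch. C7-C1 reaches half of its change at 54% of that stretch, and C7-N6 reaches half of its change at 65% of that stretch. Along the path C7-C1 lags behind N6-O9. The blind forecast that C3-O5 would change before C7-C1 along the path holds: along the path C3-O5 changes before C7-C1.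

We step back to the profile as a whole: the forecast that the path would run in two stages does not hold: the path runs in one stage.

What do the two bonds at C7 look like further along, past the saddle? At 75% of the stretch of the path in which the bonds change the electronic energy at B3LYP-D3(BJ)/def2-SVP in the gas phase is 4.1 kcal/mol above the minimum at the reactant end of the path, with C7-N6 at 1.81 Å (bond order 0.63), C7-C1 at 1.95 Å (0.20), N6-O9 at 2.58 Å (0.00), C3-O5 at 2.53 Å (0.01).

At 75% of that stretch the path is not yet at its end: the energy there lies 48.9 kcal/mol above the minimum at the product end of the path. The whole step carries a -44.8 kcal/mol reaction energy in electronic energy between the minima at the two ends of the path at B3LYP-D3(BJ)/def2-SVP in the gas phase.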